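`CC[C:7](C)=[N+:6]=[N-:4].COC(=O)OC[C:5]#[CH:9]`

The question is what exchanging one group on the alkyne does to the cycloaddition of the diazo compound `CC[C:7](C)=[N+:6]=[N-:4]`, both at the barrier and at the transition state.

The diazo carbon C7 carries an ethyl and a methyl group. It is bonded to N6, and N6 to the terminal nitrogen N4. The alkyne carbon C9 carries only hydrogen, while C5 carries a methylene group. In the methoxycarbonyloxy member the alkyne is `C#CCOC(=O)OC`, and in the (methoxycarbonyl)methyl member it is `C#CCCC(=O)OC`. For the methoxycarbonyloxy member the reaction as drawn is `CC[C:7](C)=[N+:6]=[N-:4].COC(=O)OC[C:5]#[CH:9]>>CC[C@@:7]1(C)[N:6]=[N:4][CH:9]=[C:5]1COC(=O)OC`. Two new bonds appear in it, C7-C5 and N4-C9. C7-N6 drops to a single bond, and C5-C9 drops to a double bond. The products `CC[C@@:7]1(C)[N:6]=[N:4][CH:9]=[C:5]1COC(=O)OC` and `CC[C@:7]1(C)[N:6]=[N:4][CH:9]=[C:5]1CCC(=O)OC` each hold a five-membered ring. The exchanged group stands on the methylene attached to C5. It sits on no atom that gains a bond but on an atom next to one, and that one methylene lies between it and C5.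

The forecaster reasoned that the comparison would turn on this tether alone. The ester of the (methoxycarbonyl)methyl member should act only weakly on the alkyne across two saturated carbons. The carbonate oxygen of the methoxycarbonyloxy member should exert a clear inductive pull on the triple bond and lower its acceptor orbital. The forecaster judged a diazo carbon with two alkyl groups to be an electron-rich dipole that reacts fastest with electron-poor alkynes. The forecaster expected the methoxycarbonyloxy member to have the lower barrier and guessed a size for the gap.

Unless something else is named, an energy here is an electronic energy at ωB97M-V/def2-TZVP on geometries from B3LYP-D3(BJ)/def2-SVP in the gas phase and a barrier is counted from the separated molecules. The blind forecast that the methoxycarbonyloxy member would have the lower barrier holds: the barrier in electronic energy above the separated molecules at ωB97M-V/def2-TZVP//B3LYP-D3(BJ)/def2-SVP in the gas phase for the (methoxycarbonyl)methyl member, 11.7 kcal/mol, is higher than that for the methoxycarbonyloxy member, 9.3 kcal/mol. Turning to the size of the gap: the blind forecast of 1.2 kcal/mol for the gap by which the methoxycarbonyloxy member would lie below the other, both barriers taken in electronic energy above the separated molecules at ωB97M-V/def2-TZVP//B3LYP-D3(BJ)/def2-SVP in the gas phase, came out 1.2 kcal/mol too small, which counts as a hit. In the calculation, the barrier in electronic energy above the separated molecules at ωB97M-V/def2-TZVP//B3LYP-D3(BJ)/def2-SVP in the gas phase of the methoxycarbonyloxy member lies 2.4 kcal/mol below that of the (methoxycarbonyl)methyl member.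

The next place to look is the transition state of each member. The methylene stands on C5. The bond to ask about is C7-C5, and beside it N4-C9 at the terminal alkyne carbon. Progress along these bonds needs a measure. By bond order is meant the Wiberg bond order in the IAO basis, at B3LYP-D3(BJ)/def2-SVP. The two members are about the same in the C7-C5 distance, the N4-C9 distance, the mean share of their change in bond order that the two forming bonds have made and the synchronicity, all at the transition state. At the transition state of the methoxycarbonyloxy member, C7-C5 and N4-C9 are about equally far along.

The transition states can also be placed on the whole path. The transition state is early in both members.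

What remains is where the step ends, at the ring products drawn above. The reaction energy in electronic energy between the separate, relaxed molecules of the two sides at ωB97M-V/def2-TZVP//B3LYP-D3(BJ)/def2-SVP in the gas phase for the (methoxycarbonyl)methyl member, -61.8 kcal/mol, is higher than that for the methoxycarbonyloxy member, -63.5 kcal/mol.

The final comparison returns to the barriers. The barrier in electronic energy above the separated molecules at B3LYP-D3(BJ)/def2-SVP in the gas phase for the methoxycarbonyloxy member, 5.6 kcal/mol, is lower than that for the (methoxycarbonyl)methyl member, 8.0 kcal/mol.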